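Start with what is drawn. The reactant `C[C:5]1(C)O[C:7](O)=[CH:2][C:4]1=[O:8]` is a five-membered ring. C5 carries two methyl groups and sits between the ring oxygen and the ketone carbon C4, whose oxygen is O8. On the other side of the ring oxygen stands C7, which bears a hydroxyl group and is drawn with a double bond to C2. C2 carries one hydrogen and is joined to C4. In the product `C[C:5]1(C)O[C:7]1(O)[CH:2]=[C:4]=[O:8]` the ring oxygen, C5 and C7 make up a three-membered ring, and C2, C4 and O8 hang from C7 as an open chain of cumulated double bonds.

Two bonds do the main work. C5-C4 breaks, which opens the five-membered ring. C5-C7 forms, which makes the small ring. Along the chain, C7-C2 drops to a single bond and C4-C2 rises to a double bond. The reacting atoms C5, C4, C2 and C7 make a ring of four atoms at the transition state, so C5 moves from one end of a three-carbon unit to the other.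

From the structures alone, the forecaster reasoned that such a shift of a saturated carbon should not be a smooth exchange of two bonds. It expected C5-C4 to stretch first, since the ring oxygen could support positive charge on C5 while the departing fragment would carry the negative charge. Only then would C5 swing over to C7, so the forecaster pictured a single transition state on a path of two stages, cleavage and then closure. The forecaster judged the product to be much the poorer in energy, so the transition state should come late. The forecaster thought that cutting a carbon-carbon bond next to a carbonyl group, along a disfavoured route, should cost a great deal, and it named a figure for the barrier.

Now walk the path. A word on conventions: the level is B3LYP-D3(BJ)/def2-SVP in the gas phase and the energies are given in electronic energy, unless something else is named; a barrier is counted from the minimum at the reactant end of the path. Also, by bond order is meant the Wiberg bond order in the IAO basis, by charge the IAO charge.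

Look at the two bonds on C5 near the start of the stretch: at 3% of the stretch of the path in which the bonds change the electronic energy at B3LYP-D3(BJ)/def2-SVP in the gas phase is 42.1 kcal/mol above the minimum at the reactant end of the path, with C5-C7 at 2.11 Å (bond order 0.02), C5-C4 at 1.73 Å (0.81).

Next, go past the top and look at the same two bonds on the product side: at 77% of that stretch the energy is 70.7 kcal/mol, with C5-C7 at 1.68 Å (bond order 0.71), C5-C4 at 2.38 Å (0.09).

Where is the top between these two points? The calculation puts it like this: the transition state lies at 55% of the stretch of the path in which the bonds change. On its position, the blind forecast that the transition state would be late does not hold: judged by how far the bond changes have come, the transition state is central.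

How do the two bonds share the path? For the breaking bond, C5-C4 is half changed at 42% of the stretch of the path in which the bonds change. For the forming bond, C5-C7 is half changed at 57% of that stretch. On the sequence, the blind forecast that C5-C4 would change before C5-C7 along the path has the numbers leaning in its favour: they put C5-C4 ahead, though not by enough on every measure for a firm call. On the shape of the path, the forecast that the path would run in two stages does not hold: the path runs in one stage.

What remains is the height of the climb. The calculation gives a barrier of 77.0 kcal/mol in electronic energy above the minimum at the reactant end of the path at B3LYP-D3(BJ)/def2-SVP in the gas phase. On the same geometries, a second functional gives a barrier of 77.6 kcal/mol in electronic energy above the minimum at the reactant end of the path at ωB97M-V/def2-TZVP//B3LYP-D3(BJ)/def2-SVP in the gas phase. On the height, the blind forecast of 45.0 kcal/mol for the barrier in electronic energy above the minimum at the reactant end of the path at B3LYP-D3(BJ)/def2-SVP in the gas phase came out 32.0 kcal/mol too low.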